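What happens when this nitrone meets this alkyne, and how high is the barrier?

Let us start with the drawing, `CC/[CH:7]=[N+:8](/C)[O-:9].COC(=O)[C:1]#[C:2]C(F)(F)F>>CC[C@@H:7]1[N:8](C)[O:9][C:1](C(=O)OC)=[C:2]1C(F)(F)F`, and read off the groups around the reacting atoms. On the nitrone, C7 carries an ethyl group and one hydrogen and is double-bonded to N8. N8 carries a methyl group and a formal positive charge, and O9, bonded to N8, carries a formal negative charge. The chain C7, N8, O9 has two ends, C7 and O9, with N8 between them. On the alkyne, C1 and C2 are joined by the triple bond; C1 carries the ester group and C2 carries the trifluoromethyl group. Neither alkyne carbon has a hydrogen.

Now read across to the product. Two new bonds link the ends of the chain to the ends of the triple bond: C7-C2 forms, and O9-C1 forms. The pairing as drawn puts the ethyl-bearing carbon next to the carbon with the trifluoromethyl group, and the oxygen on the carbon with the ester group. The product is a ring of five atoms: C7, N8, O9, C1 and C2. C7-N8 drops to a single bond, and the product as drawn has no formal charges on N8 or O9. C7 ends up with four different groups, namely the ethyl group, a hydrogen, N8 and C2, and the drawing gives one configuration there. C1 ends with the ester group, O9 and C2; C2 ends with the trifluoromethyl group, C7 and C1. C7-C2 and O9-C1 form in the same step, and at its saddle point the reacting atoms form a ring of five atoms.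

Each number in a solvent rests on single points at the gas-phase geometries, in electronic energy at B3LYP-D3(BJ)/def2-SVP, and is set against the gas phase; the barrier is counted from the complex of the two partners; up to 0.5 kcal/mol counts as about the same. For this step the calculation finds a barrier of 11.4 kcal/mol in the gas phase. The ethyl group on C7 and the methyl group on N8 stand outside the bonds that change. In the conductor-like model acetonitrile lowers the barrier by 1.1 kcal/mol and toluene lowers it by 0.6 kcal/mol. In SMD acetonitrile lowers the barrier by 1.4 kcal/mol and toluene lowers it by 0.7 kcal/mol. For each solvent the two continuum models, the conductor-like one and SMD, give barriers within 0.5 kcal/mol of each other. The ester group stays on C1 and the trifluoromethyl group stays on C2 from start to end of the step. The charges are IAO charges. The labelled atoms are C1 and C2, the triple-bonded carbons of the alkyne, and C7, N8 and O9 of the nitrone; at them C7-C2 and O9-C1 form, C7-N8 drops to a single bond, C2-C1 is triple in the alkyne and double in the product, and N8-O9 is drawn single on both sides. The labelled atoms bear 0.17 e less charge, whatever its sign, at the transition state than at the reactant end of the path. In every 100 steps computed alike whose labelled atoms bear over 0.10 e less charge, signs aside, at the transition state, acetonitrile in the conductor-like model lowers the barrier in 31, raises it in 33 and leaves it about the same in 36: this step belongs to the 31 with the lower barrier; in SMD acetonitrile lowers this step's barrier.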